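A: Start from the drawing, `Fc1cc(F)cc([C@H:2]([CH2:1][CH:4]=[CH2:9])[CH:8]=[CH2:5])c1`. C2 is a saturated carbon bearing the difluorophenyl ring, one hydrogen, the vinyl group made of C8 and C5, and the allyl arm that runs through C1 and C4 to C9. The two fluorine atoms sit on the ring, away from the reacting atoms.

B: And the product?

A: `Fc1cc(F)cc(/[CH:2]=[CH:8]/[CH2:5][CH2:9][CH:4]=[CH2:1])c1`. C9-C5 forms and C1-C2 breaks. C2-C8 rises to a double bond, and so does C4-C1. C8-C5 drops to a single bond, as does C9-C4. In the product the ring is attached to an alkene carbon.

B: Six carbons, then. What shape do they take at the saddle point?

A: The reacting atoms form a ring of six atoms there, a chair.

B: What would one say from the structures alone?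

A: The forecaster reasoned that a pericyclic shift of this kind would pass through a single transition state with no intermediate. It reasoned that both sigma bonds would change in the same stage of the path. The forecaster argued that the aryl group on C2 would delocalise the radical-like character arising at that terminus of the breaking bond. The barrier was therefore expected to come in under that of the unsubstituted parent.

B: And the timing?

A: The forecaster thought the aryl group would push the transition state toward dissociative character, so that breaking would run ahead of forming. As the two bonds were still expected to change largely in parallel, the forecaster judged the transition state to be central.

B: Then walk the path. Conventions before numbers, please.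

A: Two of them: energies are given in electronic energy at B3LYP-D3(BJ)/def2-SVP in the gas phase, unless something else is named, and a barrier is counted from the minimum at the reactant end of the path. Also, by bond order is meant the Wiberg bond order in the IAO basis.

B: Where do the two sigma bonds stand at the reactant end of the stretch?

A: In the calculation, at 1% of the stretch of the path in which the bonds change the electronic energy at B3LYP-D3(BJ)/def2-SVP in the gas phase is 8.6 kcal/mol above the minimum at the reactant end of the path, with C9-C5 at 2.68 Å (bond order 0.04), C1-C2 at 1.61 Å (0.91).

B: Next I look for the top. Where is it?

A: On the path coordinate, the transition state comes at 50% of the stretch of the path in which the bonds change. Regarding its position, the blind forecast that the transition state would be central holds: judged by how far the bond changes have come, the transition state is central.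

B: How high is it?

A: The summit corresponds to a barrier of 27.3 kcal/mol in electronic energy above the minimum at the reactant end of the path at B3LYP-D3(BJ)/def2-SVP in the gas phase. A single-point energy on the same geometry yields a barrier of 34.8 kcal/mol in electronic energy above the minimum at the reactant end of the path at ωB97M-V/def2-TZVP//B3LYP-D3(BJ)/def2-SVP in the gas phase.

B: How does that sit with the blind number?

A: The blind forecast of 27.0 kcal/mol for the barrier in electronic energy above the minimum at the reactant end of the path at B3LYP-D3(BJ)/def2-SVP in the gas phase came out 0.3 kcal/mol too low, which counts as a hit.

B: Now the sequence of the two sigma bonds. Where does each reach its midpoint?

A: For the breaking bond, C1-C2 is half changed at 47% of the stretch of the path in which the bonds change. For the forming bond, C9-C5 is half changed at 56% of that stretch.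

B: Is that enough to call an order?

A: On the sequence, the blind forecast that C1-C2 would change before C9-C5 along the path has the numbers leaning in its favour: they put C1-C2 ahead, though not by enough on every measure for a firm call.

B: Any intermediate or second stage along the way?

A: About the profile's shape: the forecast that the path would run in one stage holds: the path runs in one stage.

B: Finish at the product end. What do the same two contacts look like there?

A: Near the end of the stretch, at 98% of the stretch of the path in which the bonds change the electronic energy at B3LYP-D3(BJ)/def2-SVP in the gas phase is 4.9 kcal/mol above the minimum at the reactant end of the path, with C9-C5 at 1.61 Å (bond order 0.93), C1-C2 at 2.56 Å (0.05).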